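`[BH3-:1][NH3+:6].N#Cc1ccc([C:4](C(F)(F)F)=[O:9])cc1`

The carbon to watch, C4, carries three things in `N#Cc1ccc([C:4](=[O:9])C(F)(F)F)cc1`: a doubly bonded oxygen, O9, a trifluoromethyl group, and a benzene ring whose opposite ring position holds a cyano group. No hydrogen stands on C4 and none on O9. In the partner, `[BH3-:1][NH3+:6]`, boron B1 and nitrogen N6 are joined by a single bond; B1 carries three hydrogens, among them H1, and N6 carries three, among them H6. The drawing puts a formal negative charge on B1 and a formal positive charge on N6. The whole step as drawn, with the reacting atoms labelled, is `[BH3-:1][NH3+:6].N#Cc1ccc([C:4](C(F)(F)F)=[O:9])cc1>>[BH2:1][NH2:6].N#Cc1ccc([C@H:4](C(F)(F)F)[OH:9])cc1`. As drawn, from left to right, this step is a transfer of two hydrogens from an amine borane to a carbonyl group.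

One hydrogen from each end of the amine borane takes part: H1 from boron and H6 from nitrogen. B1-H1 breaks and H1-C4 forms, which carries H1 from boron to the carbonyl carbon. H6-N6 breaks and H6-O9 forms, which carries H6 from nitrogen to the carbonyl oxygen. C4-O9 drops to a single bond. Two bonds form and two break, all in the same step as drawn, and the cyano group stays untouched.

The products are `[BH2:1][NH2:6]` and `N#Cc1ccc([C@@H:4]([OH:9])C(F)(F)F)cc1`. On the boron side, B1 and N6 each keep two hydrogens and bear no formal charge. On the carbon side, C4 now carries a hydrogen, a hydroxyl oxygen, the trifluoromethyl group and the ring: four different groups, drawn as one configuration at this new stereocentre.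

Electronic energies in the gas phase, barriers from the complex of the two partners; both levels on geometries from B3LYP-D3(BJ)/def2-SVP. A complex of the two molecules lies 8.9 kcal/mol below them at M06-2X/def2-TZVP, and the saddle point 1.0 kcal/mol below them: counted from the separated molecules the barrier would be negative, so the barriers here count from the complex. Between M06-2X/def2-TZVP and ωB97M-V/def2-TZVP this step's barrier moves by +1.6 kcal/mol: from 7.9 kcal/mol to 9.5 kcal/mol. For that change the class's median is +2.3 kcal/mol over 155 steps computed alike; eight of ten lie between +1.7 kcal/mol and +2.9 kcal/mol; this step lies under the lower end of that span. The barrier at M06-2X/def2-TZVP with the class's median added came within 0.6 kcal/mol of the barrier at ωB97M-V/def2-TZVP in eight of ten or more of these steps: allow for as much on a next step of the class. On this step itself 7.9 kcal/mol with the median added gives 10.2 kcal/mol, 0.7 kcal/mol from the 9.5 kcal/mol at ωB97M-V/def2-TZVP: outside that allowance; without the median added the miss is 1.6 kcal/mol; this step is itself among the 155 steps counted.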